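`[BH3-:5][NH3+:6].COC[C:8](c1ncco1)=[O:7]>>[BH2:5][NH2:6].COC[C@@H:8](c1ncco1)[OH:7]`

`[BH3-:5][NH3+:6].COC[C:8](c1ccncc1)=[O:7]>>[BH2:5][NH2:6].COC[C@@H:8](c1ccncc1)[OH:7]`

Taken from left to right as drawn, each of the two reactions is a transfer of two hydrogens from an amine borane to a carbonyl group.

The single change between the two reactions is the ring on C8: the oxazol-2-yl member carries an oxazol-2-yl group at that atom, a five-membered ring with one oxygen and one nitrogen, and the 4-pyridyl member carries a 4-pyridyl group, a six-membered ring with one nitrogen. On the left-hand side of each reaction stand the amine borane, with H5 on B5 and H6 on N6, a formal negative charge on B5 and a formal positive charge on N6, and a ketone, whose C8 carries a double bond to O7. On the right-hand side of each stand a neutral molecule in which B5 and N6 each keep two hydrogens, and a secondary alcohol, drawn with one defined configuration at C8. Two bonds are new on the right: H5-C8 and H6-O7. Two are gone: B5-H5 and H6-N6. C8-O7 drops to a single bond. The ring is bonded directly to C8 on both sides, and it therefore sits on an atom whose bonds change: the carbonyl carbon on the left, the alcohol carbon on the right.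

One definition serves both members: right-hand side less left-hand side, taken between the separate, relaxed molecules of the two sides; reaction energies are ranked with their signs, the more negative being the lower, and not ranked at 1.0 kcal/mol or less apart; what is compared throughout is the electronic reaction energy at B3LYP-D3(BJ)/def2-SVP; structures are not part of the comparison: reactants and products are the gas-phase ones in both media.

The reaction energies in the gas phase are -21.5 kcal/mol (the oxazol-2-yl member) and -21.5 kcal/mol (the 4-pyridyl member); the two are the same to the tenth: too close to call.

In a conductor-like polarizable continuum model of acetonitrile the oxazol-2-yl member shows a reaction energy of -8.8 kcal/mol, the 4-pyridyl member one of -11.1 kcal/mol: a difference of 2.3 kcal/mol, and the 4-pyridyl member lies lower.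

On paper, the 4-pyridyl member's reaction forwards and the oxazol-2-yl member's backwards add up to an exchange, whose energy is the 4-pyridyl member's reaction energy less the oxazol-2-yl member's.

On going from the gas phase to the conductor-like model of acetonitrile the reaction energy of the oxazol-2-yl member shifts by +12.7 kcal/mol, the one of the 4-pyridyl member by +10.4 kcal/mol: the difference goes from 0.0 kcal/mol to -2.3 kcal/mol, a change of 2.3 kcal/mol.

For this class the count runs over 271 pairs, which draw on 249 reactions: one reaction energy shifts by 10.4 kcal/mol and a pair's difference by 0.6 kcal/mol (median sizes); in eight pairs out of ten the difference changes by 1.3 kcal/mol at most; a lower member can be named in the gas phase in 198 pairs: in the conductor-like model of acetonitrile the same member is lower in 183, the other in 1, and the call is too close in 14; the pairs counted for the class include this pair.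

In the case of one more pair from this class, the difference in the conductor-like model of acetonitrile can be put equal to the one in the gas phase, a rule that is off by 1.3 kcal/mol or less eight times out of ten; the lower member stays the lower in 183 of 198 pairs that can be ranked; for a single reaction energy the median shift is 10.4 kcal/mol: at least twice a difference's 0.6 kcal/mol; what is measured is the change of medium, not the error of the continuum model.

For this pair the rule is off by 2.3 kcal/mol, a miss outside the 1.3 kcal/mol that covers eight pairs in ten; in the gas phase no lower member can be named, while in the conductor-like model of acetonitrile the 4-pyridyl member lies lower.

How often such an estimate holds was counted on some computed cases of the class; for further cases it may hold less often.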